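The reaction as drawn is `CC(C)(C)O/[CH:9]=[CH:5]/[CH2:6][O:8][C:3]#[N:7]>>CC(C)(C)O[C@@H:9]([CH:5]=[CH2:6])[N:7]=[C:3]=[O:8]`. C9 carries a tert-butoxy group through its ether oxygen, along with one hydrogen, and a double bond joins it to C5, which carries a hydrogen of its own. The tert-butoxy oxygen and C6 are drawn trans across that double bond. C6 is a methylene carbon and holds O8, the oxygen through which the cyano group is attached; in that group C3 is triply bonded to the terminal nitrogen N7. Neither molecule as drawn contains a ring.

As drawn, from left to right, this step is a [3,3]-sigmatropic rearrangement of an allylic cyanate or thiocyanate to an isocyanate or isothiocyanate.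

The atoms that take part run along the chain as C9, C5, C6, O8, C3 and N7, and at the saddle point these reacting atoms form a ring of six atoms. N7-C9 forms, joining the nitrogen end of the cyano group to the carbon that carries the tert-butoxy group. O8-C6 breaks, which separates the methylene carbon from the oxygen. Four further bonds change their order: C3-O8 rises to a double bond, C6-C5 rises to a double bond, C5-C9 drops to a single bond, and the triple bond N7-C3 becomes a double bond.

The product `[CH2:6]=[CH:5][C@@H:9]([N:7]=[C:3]=[O:8])OC(C)(C)C` has a new isocyanate group, attached to C9 through N7, and a new terminal vinyl group made up of C5 and C6. C9 now bears the tert-butoxy group, a hydrogen, N7 and C5, and it is a stereocentre, drawn with one defined configuration.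

Gas phase, electronic energies, barriers from the reactant at its lowest located minimum; the geometries come from B3LYP-D3(BJ)/def2-SVP. This step's barrier is 11.7 kcal/mol at M06-2X/def2-TZVP and 9.9 kcal/mol at ωB97M-V/def2-TZVP: it moves by -1.8 kcal/mol. Of its class 165 steps are computed alike: for them that move has a median of -2.2 kcal/mol, and eight of ten lie between -2.8 kcal/mol and -1.1 kcal/mol: this step lies inside that span. The barrier at M06-2X/def2-TZVP with the class's median added came within 1.1 kcal/mol of the barrier at ωB97M-V/def2-TZVP in eight of ten or more of these steps: allow for as much on a next step of the class. On this step itself 11.7 kcal/mol with the median added gives 9.5 kcal/mol, 0.4 kcal/mol from the 9.9 kcal/mol at ωB97M-V/def2-TZVP: within that allowance.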